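Two bonds have to be made in `C[N:1]=[N+:4]=[N-:5].N#CC[CH:2]=[CH2:7]>>C[N:1]1[N:4]=[N:5][CH2:7][C@@H:2]1CC#N`: N1-C2 and N5-C7. As drawn, from left to right, this step is a 1,3-dipolar cycloaddition of an azide to an alkene. No bond has to break outright: N1-N4 drops to a single bond, and C2-C7 drops to a single bond.

Take the partners one at a time, the way you would read any drawing before planning a reaction. In `C[N:1]=[N+:4]=[N-:5]` the chain of three nitrogens runs N1, N4, N5, with the methyl group on N1 and N5 at the open end of the chain. In `N#CC[CH:2]=[CH2:7]` the double bond joins C2 and C7; C2 carries the short chain that ends in the cyano group, and C7 is a methylene end. The two ends of the nitrogen chain bond to the two ends of the double bond: N1 to C2, N5 to C7. N4 takes on no new partner. Drawn out, that gives `C[N:1]1[N:4]=[N:5][CH2:7][C@@H:2]1CC#N`, a ring of five atoms in which N4 and N5 are joined by a double bond, N1 keeps its methyl group, and C2 keeps its chain. The cyano group is drawn alike on both sides of the arrow.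

What the drawing leaves open is the height of the climb and the state of the bonds along the way. What follows is electronic energy at B3LYP-D3(BJ)/def2-SVP in the gas phase, with each barrier counted from the complex of the two partners, wherever nothing else is named. The bond orders are of Wiberg's kind, in the IAO basis and the charges are IAO charges.

The atoms to watch are N1 and C2 as one pair, N5 and C7 as the other. At 4% of the stretch of the path in which the bonds change, the electronic energy at B3LYP-D3(BJ)/def2-SVP in the gas phase is 7.7 kcal/mol above the complex of the two partners, with N1-C2 at 2.53 Å (bond order 0.06), N5-C7 at 2.60 Å (0.06).

Where does the transition state lie? 46% of the stretch of the path in which the bonds change lies before the transition state.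

How high is it? The calculation gives a barrier that comes to 17.8 kcal/mol above the complex of the two partners, in electronic energy at B3LYP-D3(BJ)/def2-SVP in the gas phase. Beside it stands a barrier that comes to 22.3 kcal/mol above the complex of the two partners, in electronic energy at ωB97M-V/def2-TZVP//B3LYP-D3(BJ)/def2-SVP in the gas phase.

How much of their bond order have the two forming bonds gained at the transition state? The two forming bonds have made 36% of their change in bond order at the transition state, on average: by that measure (under 40% early, over 60% late) it is early; where it lies on the way, in per cent of the stretch, is another measure. The path has a single stage.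

Now N1-C2 and N5-C7 once more, on the product side of the transition state. At 75% of the stretch of the path in which the bonds change, the electronic energy at B3LYP-D3(BJ)/def2-SVP in the gas phase is 6.1 kcal/mol above the complex of the two partners, with N1-C2 at 1.85 Å (bond order 0.69), N5-C7 at 1.78 Å (0.78). The point at 75% of that stretch is not the path's end: its energy stands 29.1 kcal/mol above the minimum at the product end of the path. The step as a whole has a reaction energy of -23.0 kcal/mol between the minima at the two ends of the path, in electronic energy at B3LYP-D3(BJ)/def2-SVP in the gas phase.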